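Let's begin with what is on the board. In `[CH2:6]=[N+:7]([O-:3])C1CC1` the cyclopropyl group sits on N7, and N7 also carries O3, with its negative formal charge, and the methylene end C6. In `C[C:8]#[C:5]c1cc(F)cc(F)c1` the triple bond joins C8, which bears a methyl group, to C5, which bears the difluorophenyl group.

We write the step out in full: `C1CC1[N+:7](=[CH2:6])[O-:3].C[C:8]#[C:5]c1cc(F)cc(F)c1>>C[C:8]1=[C:5](c2cc(F)cc(F)c2)[CH2:6][N:7](C2CC2)[O:3]1`.

The step drawn here, read from left to right, is a 1,3-dipolar cycloaddition of a nitrone to an alkyne.

Reading the labels, we see that C6-C5 forms and O3-C8 forms. C6-N7 drops to a single bond, and C5-C8 drops from a triple to a double bond. The atoms C8, C5, C6, N7 and O3 end up in a five-membered ring in the product, and at the saddle point the reacting atoms form a ring of five atoms.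

The saddle point and the minima on both sides are optimised at B3LYP-D3(BJ)/def2-SVP, and every other level here is a single point on those geometries. Two questions stand open. How high is the barrier at the geometry's own level? And how far does that number differ from level to level?

The setting, unless another is named: electronic energy, B3LYP-D3(BJ)/def2-SVP, the gas phase, with a barrier measured from the complex of the two partners. The optimised structures give an 18.4 kcal/mol barrier at B3LYP-D3(BJ)/def2-SVP in the gas phase, in electronic energy, above the complex of the two partners.

We keep those structures and go through the names on the board in order, one functional after another, one basis set after another. The first single point brings a 16.2 kcal/mol barrier at PBE0-D3(BJ)/def2-SVP//B3LYP-D3(BJ)/def2-SVP in the gas phase, in electronic energy, above the complex of the two partners. The second single point brings a 17.8 kcal/mol barrier at PBE0-D3(BJ)/def2-TZVP//B3LYP-D3(BJ)/def2-SVP in the gas phase, in electronic energy, above the complex of the two partners. The third, with a different name for both parts of the level, brings a 22.0 kcal/mol barrier at ωB97X-D/6-311+G(d,p)//B3LYP-D3(BJ)/def2-SVP in the gas phase, in electronic energy, above the complex of the two partners.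

Now the two ends of the path. What does the whole step come to, with the ring closed? The calculation finds a -38.4 kcal/mol reaction energy at B3LYP-D3(BJ)/def2-SVP in the gas phase, in electronic energy, between the minima at the two ends of the path. The first single point has a -46.3 kcal/mol reaction energy at PBE0-D3(BJ)/def2-SVP//B3LYP-D3(BJ)/def2-SVP in the gas phase, in electronic energy, between the minima at the two ends of the path. The second has a -43.0 kcal/mol reaction energy at PBE0-D3(BJ)/def2-TZVP//B3LYP-D3(BJ)/def2-SVP in the gas phase, in electronic energy, between the minima at the two ends of the path. The third has a -39.3 kcal/mol reaction energy at ωB97X-D/6-311+G(d,p)//B3LYP-D3(BJ)/def2-SVP in the gas phase, in electronic energy, between the minima at the two ends of the path.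

Back to the barrier, with each single point set beside the geometry's own level, in the order we have used so far. As for the first single point, from B3LYP-D3(BJ)/def2-SVP to PBE0-D3(BJ)/def2-SVP//B3LYP-D3(BJ)/def2-SVP the barrier, counted from the complex of the two partners, falls by 2.2 kcal/mol; both barriers are in electronic energy in the gas phase. As for the second, from B3LYP-D3(BJ)/def2-SVP to PBE0-D3(BJ)/def2-TZVP//B3LYP-D3(BJ)/def2-SVP the barrier, counted from the complex of the two partners, moves by 0.6 kcal/mol: the two values count as about the same; both barriers are in electronic energy in the gas phase. As for the third, from B3LYP-D3(BJ)/def2-SVP to ωB97X-D/6-311+G(d,p)//B3LYP-D3(BJ)/def2-SVP the barrier, counted from the complex of the two partners, rises by 3.6 kcal/mol; both barriers are in electronic energy in the gas phase.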